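The forecaster thought of silicon straight away on seeing the two structures. They are `C/[N:6]=[CH:8]/[C:4](C1CC1)=[CH:5]\[O:2][SiH:1](C)C>>C[N:6](/[CH:8]=[C:4](/C1CC1)[CH:5]=[O:2])[SiH:1](C)C`. As drawn, from left to right, this step is a 1,5-shift of a silyl group from oxygen to nitrogen. On the left, Si1 carries two methyl groups and a hydrogen and sits on O2. O2 is bonded to C5, C5 is double-bonded to C4, C4 carries the cyclopropyl group and is joined to C8, and C8 is double-bonded to N6, which carries a methyl group. On the right, Si1 sits on N6 and C5 has become an aldehyde carbon. N6-Si1 forms and O2-Si1 breaks. Along the chain, C5-O2 rises to a double bond, and so does C8-C4. N6-C8 drops to a single bond, and so does C4-C5.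

The forecaster pictured silicon bridging O2 and N6 at the saddle point. It assumed that silicon would tolerate five partners well. It expected both silicon bonds to be stretched but clearly present there, with N6-Si1 a little longer than O2-Si1. The forecaster reasoned that the step would trade a silicon-oxygen bond and a carbon-nitrogen double bond for a silicon-nitrogen bond and a carbon-oxygen double bond. It judged the silicon-oxygen bond the stronger of the two silicon bonds. It judged the carbon-oxygen double bond the stronger of the two double bonds. The forecaster concluded that these two effects would largely cancel. A step close to thermoneutral or mildly uphill should place the transition state near the middle of the path. The forecaster argued that the pi electrons would have to reorganise along the whole chain while silicon stayed bonded to both oxygen and nitrogen, and it inferred its barrier from that.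

The calculation can start with the silicon bonds themselves. The path opens with an O2-Si1 distance of 1.72 Å at the reactant end of the path. The optimised structure has an O2-Si1 distance of 1.86 Å at the transition state. The forecast of 2.05 Å for O2-Si1 is 0.19 Å longer than the calculated value. On the nitrogen side, the path closes with an N6-Si1 distance of 1.84 Å at the product end of the path. The saddle point of the calculation shows an N6-Si1 distance of 2.03 Å at the transition state. The forecast of 2.20 Å for N6-Si1 is 0.17 Å longer than the calculated value.

By bond order is meant the Wiberg bond order in the IAO basis, by charge the IAO charge, at B3LYP-D3(BJ)/def2-SVP. With those measures in hand, how far have the two silicon bonds come? The transition state has an N6-Si1 bond order of 0.49 at the transition state and an O2-Si1 bond order of 0.50. N6-Si1 stands at 61% of its change in bond order, and O2-Si1 stands at 37% of its change in bond order. On average the two forming and breaking bonds stand at 49% of their change in bond order. The blind forecast that the transition state would be central holds: this is a central transition state. At the transition state, N6-Si1 is further along than O2-Si1.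

The chain between oxygen and nitrogen is the next place to look. For the two chain bonds that end up double, the transition state has a C8-C4 bond order of 1.25 at the transition state and a C5-O2 bond order of 1.33. For the two that end up single, it has an N6-C8 bond order of 1.60 and a C4-C5 bond order of 1.46.

The charges on the three heteroatoms come next. For silicon, the path opens with Si1 with a charge of 1.14 e at the reactant end of the path, and the next point of interest has Si1 with a charge of 1.09 e at the transition state. For oxygen, the pair is O2 with a charge of -0.53 e at the reactant end of the path and O2 with a charge of -0.49 e at the transition state. For nitrogen, the pair is N6 with a charge of -0.27 e at the reactant end of the path and N6 with a charge of -0.27 e at the transition state.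

Energies come now. What follows is electronic energy at ωB97M-V/def2-TZVP on geometries from B3LYP-D3(BJ)/def2-SVP in the gas phase wherever nothing else is named, with each barrier counted from the reactant at its lowest located minimum. Comparing the two sides, the calculation arrives at a reaction energy in electronic energy between the separate, relaxed molecules of the two sides at ωB97M-V/def2-TZVP//B3LYP-D3(BJ)/def2-SVP in the gas phase that comes to 2.1 kcal/mol. Does a surrounding continuum change the climb from reactant to transition state? Going from the gas phase to the SMD (solvation model based on density) continuum model of acetonitrile at B3LYP-D3(BJ)/def2-SVP, in electronic energy, moves the barrier, counted from the reactant at its lowest located minimum, by 0.6 kcal/mol, which counts as about the same. Going from the gas phase to the SMD (solvation model based on density) continuum model of toluene at B3LYP-D3(BJ)/def2-SVP, in electronic energy, moves the barrier, counted from the reactant at its lowest located minimum, by 0.3 kcal/mol, which counts as about the same. How high is the climb itself? With the saddle point and the minima on both sides kept as optimised at B3LYP-D3(BJ)/def2-SVP, the barrier in electronic energy above the reactant at its lowest located minimum in the gas phase comes to 5.0 kcal/mol at B3LYP-D3(BJ)/def2-SVP, 7.3 kcal/mol at B3LYP-D3(BJ)/def2-TZVP, 7.4 kcal/mol at M06-2X/6-311+G(d,p), 7.0 kcal/mol at ωB97X-D/6-311+G(d,p) and 6.7 kcal/mol at ωB97M-V/def2-TZVP. The blind forecast of 27.0 kcal/mol for the barrier in electronic energy above the reactant at its lowest located minimum at ωB97M-V/def2-TZVP//B3LYP-D3(BJ)/def2-SVP in the gas phase lies 20.3 kcal/mol over the calculated value.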